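How far along its path does the saddle point of this step lie, and does the step go with the others of its class?

Let us begin at the reactant end of the path, before any bond has started to change, with the whole step written out: `Clc1ccc(/[C:2](=[CH:4]/[CH:5]=[CH2:3])[CH:6]=[CH2:7])cc1>>Clc1ccc([C:2]2=[CH:6][CH2:7][CH2:3][CH:5]=[CH:4]2)cc1`. As drawn, from left to right, this step is a 6 pi electrocyclic ring closure.

Read the left side atom by atom. An open chain of six carbons runs C7, C6, C2, C4, C5, C3. It holds three double bonds: C6-C7 at one end, C2-C4 in the middle and C3-C5 at the other end. The single bonds C2-C6 and C4-C5 link them. On the drawn double bond C2-C4, the atoms C6 and C5 stand on the same side.

Now look at what each chain atom bears. C3 and C7 are both methylene ends, each with two hydrogens. C4, C5 and C6 each carry one hydrogen. C2 carries no hydrogen. It bears the aryl group, a phenyl ring with a chlorine atom para to the point of attachment. That group stands on an inner carbon of the chain, with C6 and C4 as its neighbours there. Counted along the chain, C6 alone separates C2 from the end C7, and C4 and C5 separate C2 from the end C3. The chlorine is attached to the phenyl ring and to none of the six chain carbons.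

Next comes the change itself. One new bond appears: C3-C7 forms, joining the two methylene ends and closing a ring of six carbons. No bond breaks. C3-C5 drops to a single bond, C6-C7 drops to a single bond, and C4-C2 drops to a single bond. C5-C4 rises to a double bond, and C2-C6 rises to a double bond. No hydrogen moves.

The right side is the result. The ring runs C2, C6, C7, C3, C5, C4 and back to C2. It has two double bonds, C2-C6 and C4-C5, linked through the single bond C2-C4. C3 and C7 are now neighbouring methylene carbons, and the aryl group remains on C2, now a ring carbon. The bond to watch along the path is C3-C7, the new one.

A bond's progress is the share made of its change in Wiberg bond order from end to end of the path; the energies, electronic, in the gas phase, at B3LYP-D3(BJ)/def2-SVP, count from the minimum at the reactant end of the path. This step's barrier is 19.5 kcal/mol and its reaction energy -25.7 kcal/mol. The saddle point in numbers: C3-C7 2.26 Å (bond order 0.42). At the saddle point the forming bond has come 41% of its way; its class, 174 steps computed alike, has a median of 40%, with eight of ten from 37% to 41%: this step lies at the upper edge of that span, within a point of its end. Up to a reaction energy of -22.7 kcal/mol, their median, these steps make up the more downhill half, with saddle points at a median of 41%; the other half at 39%: 2 points apart, the more downhill half the further along, but step by step the tie is weak (a correlation of -0.45 between reaction energy and progress; short of -0.50): in this class the two halves do not part clearly; this step is of the more downhill half. Beside two other classes computed alike, from the most downhill on, each with its median reaction energy and the median of how far the bonds have come at its saddle points: 1,461 steps of the kind a 1,3-dipolar cycloaddition of a nitrile oxide to an alkene: -34.6 kcal/mol, 26%; this step's own class, 174 steps: -22.7 kcal/mol, 40%; 509 steps of the kind a Cope rearrangement: -2.0 kcal/mol, 49%. On a next step of this step's class allow for 3 points to either side of the class's median: eight of ten or more of its steps lie within that. At the more reliable ωB97M-V/def2-TZVP the median reaction energy for the 1,3-dipolar cycloaddition of a nitrile oxide to an alkene would be about -45 kcal/mol in place of -34.6 kcal/mol.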